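The question: for the step `CO[C:9]1=[N:2][C@@H:7](C[Si](C)(C)C)[CH2:3]1>>CO[C:9](/[N:2]=[CH:7]/C[Si](C)(C)C)=[CH2:3]`, which bonds change, where along the path does the transition state lie, and how high is the barrier?

C3-C7 has to break, and this is the one bond that breaks; no bond has to form between atoms that start apart. The other three bonds change their order: C3-C9 rises to a double bond, N2-C7 rises to a double bond, and C9-N2 drops to a single bond. The reactant `CO[C:9]1=[N:2][C@@H:7](C[Si](C)(C)C)[CH2:3]1` holds a four-membered ring, and the changes named above involve all four of its bonds. In that ring C9 carries the methoxy group and is double-bonded to N2, C7 carries the trimethylsilylmethyl group and one hydrogen, and C3 is a methylene group that links C7 and C9. Going round the ring, C3-C7 lies opposite C9-N2. The product `[CH2:3]=[C:9](/[N:2]=[CH:7]/C[Si](C)(C)C)OC` is an open chain. In it C3 is a terminal methylene group on C9, C9 still carries the methoxy group, N2 links C9 and C7, and C7 still carries the trimethylsilylmethyl group. The bonds to the methoxy group and to the silicon stay as they are.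

The step drawn here, read from left to right, is a four-electron ring opening of a 1-azetine.

For what comes next, unless something else is named, an energy here is an electronic energy at B3LYP-D3(BJ)/def2-SVP in the gas phase, and a barrier is counted from the minimum at the reactant end of the path. Likewise, by bond order is meant the Wiberg bond order in the IAO basis, by charge the IAO charge.

How many stages does the path have? The path runs in one stage.

The atoms to look at along it are C3 and C7, the pair whose bond breaks. 25% into the stretch of the path in which the bonds change, the electronic energy at B3LYP-D3(BJ)/def2-SVP in the gas phase stands at 27.4 kcal/mol above the minimum at the reactant end of the path; C3-C7 is 2.01 Å long (bond order 0.74).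

Where does the transition state lie? The transition state comes at 38% of the stretch of the path in which the bonds change.

How is it placed when judged by the bonds? Judged by how far the bond changes have come, the transition state is central.

Where does the breaking bond pass the midpoint of its change? C3-C7 reaches half of its change at 39% of the stretch of the path in which the bonds change.

How high is the barrier? The calculation gives a barrier in electronic energy above the minimum at the reactant end of the path at B3LYP-D3(BJ)/def2-SVP in the gas phase that comes to 30.9 kcal/mol. Beside it stands a barrier in electronic energy above the minimum at the reactant end of the path at ωB97M-V/def2-TZVP//B3LYP-D3(BJ)/def2-SVP in the gas phase that comes to 34.4 kcal/mol.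

Beyond the transition state the atoms to look at are again C3 and C7. 96% into the stretch of the path in which the bonds change, the electronic energy at B3LYP-D3(BJ)/def2-SVP in the gas phase stands at 13.6 kcal/mol above the minimum at the reactant end of the path; C3-C7 is 2.62 Å long (bond order 0.12). At 96% of that stretch the path is not yet at its end: the energy there lies 12.7 kcal/mol above the minimum at the product end of the path. The step carries a 0.9 kcal/mol reaction energy in electronic energy between the minima at the two ends of the path at B3LYP-D3(BJ)/def2-SVP in the gas phase.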